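`CCOC(=O)[C:6]#[N+:4][O-:1].FC(F)(F)[C:3]#[C:9]C(F)(F)F`

Student: Can you walk me along the path from these two molecules to their ring?

Tutor: Gladly. Keep your eye on the ring of five atoms in which the bonds change: C6, N4, O1, C9 and C3. The reaction as drawn is `CCOC(=O)[C:6]#[N+:4][O-:1].FC(F)(F)[C:3]#[C:9]C(F)(F)F>>CCOC(=O)[c:6]1[n:4][o:1][c:9](C(F)(F)F)[c:3]1C(F)(F)F`.

The step drawn here, read from left to right, is a 1,3-dipolar cycloaddition of a nitrile oxide to an alkyne.

Read the left-hand species from its ethyl end: an ethyl group on an oxygen, then the carbonyl carbon of the ester group, then C6. C6 is triply bonded to N4, and N4 is bonded to O1. The drawing puts a formal plus charge on N4 and a formal minus charge on O1. The right-hand species has C3 triply bonded to C9, and each of these two atoms carries a trifluoromethyl group. The two alkyne carbons are alike as drawn; only the labels tell them apart.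

Now read the product. Its ring runs from C6 to N4, on to O1, to C9, to C3 and back to C6. C6 keeps the ester group, C3 and C9 keep their trifluoromethyl groups, and the drawing shows no formal charges. Two bonds form, C6-C3 and O1-C9. No bond breaks as drawn: N4-O1, C6-N4 and C3-C9 stay in the ring.

Before we put numbers on this, two conventions. Here the level is B3LYP-D3(BJ)/def2-SVP in the gas phase, energies are told in electronic energy and a barrier is measured from the complex of the two partners, save where something else is named. Also, the bond orders are of Wiberg's kind, in the IAO basis. Along the path the bonds change in one stage.

Take a point on the reactant side of the stretch: how far apart stand C6 and C3, and O1 and C9? At 3% of the stretch of the path in which the bonds change, the electronic energy at B3LYP-D3(BJ)/def2-SVP in the gas phase is 9.4 kcal/mol above the complex of the two partners, with C6-C3 at 2.59 Å (bond order 0.07), O1-C9 at 2.48 Å (0.07).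

Where does the transition state lie? 28% of the stretch of the path in which the bonds change lies before the transition state. Look there at the same two atom pairs, C6-C3 and O1-C9: at 28% of the stretch of the path in which the bonds change, the electronic energy at B3LYP-D3(BJ)/def2-SVP in the gas phase is 13.1 kcal/mol above the complex of the two partners, with C6-C3 at 2.28 Å (bond order 0.25), O1-C9 at 2.25 Å (0.21).

At 28% of that stretch the path is not yet at its end: the energy there lies 90.5 kcal/mol above the minimum at the product end of the path. For the step as a whole, the calculation finds a reaction energy of -77.4 kcal/mol at B3LYP-D3(BJ)/def2-SVP in the gas phase, in electronic energy, between the minima at the two ends of the path.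

How high is the transition state? The climb comes out as a barrier of 13.1 kcal/mol at B3LYP-D3(BJ)/def2-SVP in the gas phase, in electronic energy, above the complex of the two partners. Beside it stands a barrier of 14.7 kcal/mol at ωB97M-V/def2-TZVP//B3LYP-D3(BJ)/def2-SVP in the gas phase, in electronic energy, above the complex of the two partners.

How far have the two forming bonds come at that saddle point? At the transition state the two forming bonds stand, on average, at 19% of their change in bond order; under 40% counts as early and over 60% as late, so it is early; the per cent of the stretch measures something else, the place on the way.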